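How high is the barrier of this step, and how far does that number differ from one level of theory to another?

Let us begin with the drawing: `CC(=O)[CH:6]=[N+:3]=[N-:2].C[C:4]#[C:7]C1CCC1>>CC(=O)[C@H:6]1[N:3]=[N:2][C:7](C2CCC2)=[C:4]1C`. On the left, C6 is the carbon of the diazo unit. It carries one hydrogen and a carbonyl group with a methyl group on it, and it is bonded to N3, which in turn is bonded to the end nitrogen N2. In the other molecule, C4 and C7 are the two carbons of the triple bond. C4 carries a methyl group, and C7 carries a ring of four carbons. Now compare the two sides of the arrow. Two bonds form, C6-C4 and N2-C7, so a ring closes. C6-N3 drops to a single bond, and C4-C7 stands as a double bond in the product.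

The step drawn here, read from left to right, is a 1,3-dipolar cycloaddition of a diazo compound to an alkyne.

The saddle point and the minima on both sides were optimised at B3LYP-D3(BJ)/def2-SVP, and every other level in this answer is a single point on those geometries. At the saddle point the reacting atoms form a ring of five atoms, and the arrangement is s-trans: the oxygen of the carbonyl group on C6 lies on the side of its bond to C6 away from the double bond C6-N3. That leaves your questions to take in turn. How high is the saddle point at each level? What separates the two sides of the step? And how large is the shift of each level against the geometry's own?

Start with the convention for the energies: unless something else is named, barriers are counted from the separated molecules and given in electronic energy, in the gas phase, at B3LYP-D3(BJ)/def2-SVP. The calculation puts the step at a barrier of 15.6 kcal/mol in electronic energy above the separated molecules at B3LYP-D3(BJ)/def2-SVP in the gas phase. A single point on the saddle point and the separated molecules brings a barrier of 24.3 kcal/mol in electronic energy above the separated molecules at B3LYP/def2-SVP//B3LYP-D3(BJ)/def2-SVP in the gas phase. Moving to another functional and basis set, we find a barrier of 19.7 kcal/mol in electronic energy above the separated molecules at ωB97M-V/def2-TZVP//B3LYP-D3(BJ)/def2-SVP in the gas phase. The remaining level yields a barrier of 22.4 kcal/mol in electronic energy above the separated molecules at ωB97X-D/def2-TZVP//B3LYP-D3(BJ)/def2-SVP in the gas phase.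

Now the two ends of the step, taken in the same sequence of levels. The geometry's own level has a reaction energy of -47.3 kcal/mol in electronic energy between the separate, relaxed molecules of the two sides at B3LYP-D3(BJ)/def2-SVP in the gas phase. Next stands a reaction energy of -39.4 kcal/mol in electronic energy between the separate, relaxed molecules of the two sides at B3LYP/def2-SVP//B3LYP-D3(BJ)/def2-SVP in the gas phase. Then come a reaction energy of -49.4 kcal/mol in electronic energy between the separate, relaxed molecules of the two sides at ωB97M-V/def2-TZVP//B3LYP-D3(BJ)/def2-SVP in the gas phase and a reaction energy of -47.2 kcal/mol in electronic energy between the separate, relaxed molecules of the two sides at ωB97X-D/def2-TZVP//B3LYP-D3(BJ)/def2-SVP in the gas phase.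

What remains is the shift of each barrier. Begin with one term inside the geometry's own level: at B3LYP-D3(BJ)/def2-SVP, in electronic energy, the D3(BJ) dispersion term lowers the barrier, counted from the separated molecules, by 8.7 kcal/mol. Turning to the next level, with B3LYP-D3(BJ)/def2-SVP as the reference, ωB97M-V/def2-TZVP//B3LYP-D3(BJ)/def2-SVP gives a barrier, counted from the separated molecules, that is 4.1 kcal/mol higher, in electronic energy in the gas phase. And for the remaining one, with B3LYP-D3(BJ)/def2-SVP as the reference, ωB97X-D/def2-TZVP//B3LYP-D3(BJ)/def2-SVP gives a barrier, counted from the separated molecules, that is 6.8 kcal/mol higher, in electronic energy in the gas phase.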